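Start with the drawing, as you would at the bench before any calculation: `CC(=O)[N-:2][N+:9](C)=[CH2:4].C[C:8]#[C:6]CC#N>>CC(=O)[N:2]1[N:9](C)[CH2:4][C:6](CC#N)=[C:8]1C`. On the left, N2 carries an acetyl group and a formal negative charge. Its neighbour N9 carries a methyl group and a formal positive charge, and C4 is a plain methylene end, doubly bonded to N9. In the second molecule, C8 bears a methyl group and C6 a cyanomethyl group, with a methylene between the triple bond and the cyano group. Partner A is `[CH2:4]=[N+:9](C)[N-:2]C(C)=O`, which bears N2, C4 and N9, and partner B is `C[C:8]#[C:6]CC#N`, which bears C6 and C8.

The step drawn here, read from left to right, is a 1,3-dipolar cycloaddition of an azomethine imine to an alkyne.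

Two bonds form, C4-C6 and N2-C8. C4-N9 drops to a single bond, and C6-C8 goes from triple to double in the drawing. The product is a five-membered ring holding both nitrogens.

What can be guessed from the structures alone? The forecaster reasoned that the acetyl group spreads the charge on N2 into its carbonyl. It reasoned that this makes N2 a weaker nucleophile. It thought that neither the methyl group nor the cyanomethyl group conjugates strongly with the triple bond. The forecaster judged the height of the barrier from this pairing of a stabilised dipole with an unactivated alkyne. The forecaster thought that the methylene end C4 should have the largest frontier orbital coefficient (right for the LUMO but wrong for the HOMO, which in an azomethine imine is largest on the end nitrogen) and should attack C6 with its small cyanomethyl group. N2 should be muted by the acetyl group and should have to reach C8 with its methyl group. The forecaster expected a shorter C4-C6 contact and a longer N2-C8 contact, with C4-C6 clearly further along.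

Now the transition state itself, which has a single imaginary frequency of 325i cm-1. The optimised structure has C4-C6 at 2.17 Å and N2-C8 at 2.39 Å at the transition state. The forecast of 2.22 Å for C4-C6 proved 0.05 Å too long, which counts as a hit. The forecast of 2.48 Å for N2-C8 proved 0.09 Å too long, which counts as a hit.

How far has each bond come at that point? Bond orders are Wiberg bond orders in the IAO basis and charges are IAO charges, at B3LYP-D3(BJ)/def2-SVP. C4-C6 stands at 33% of its change in bond order at the transition state, and N2-C8 stands at 21% of its change in bond order. The blind forecast that C4-C6 would be further along than N2-C8 at the transition state has the numbers leaning in its favour: they put C4-C6 ahead, though not by enough on every measure for a firm call. Of the two reacting multiple bonds in the drawing, the structure keeps C4-N9 with a bond order of 1.43 at the transition state and C6-C8 with a bond order of 2.45. The two forming bonds have made 27% of their change in bond order on average, and this is an early transition state. Along the path the bonds change in one stage.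

Next comes the question of height. What follows is electronic energy at ωB97M-V/def2-TZVP on geometries from B3LYP-D3(BJ)/def2-SVP in the gas phase, with each barrier counted from the complex of the two partners, wherever nothing else is named. For this step the calculation gives a barrier of 17.8 kcal/mol at ωB97M-V/def2-TZVP//B3LYP-D3(BJ)/def2-SVP in the gas phase, in electronic energy, above the complex of the two partners. The blind forecast of 17.0 kcal/mol for the barrier in electronic energy above the complex of the two partners at ωB97M-V/def2-TZVP//B3LYP-D3(BJ)/def2-SVP in the gas phase proved 0.8 kcal/mol too low, which counts as a hit.

Which way do the frontier orbitals pair up? The gap from the HOMO of partner A to the LUMO of partner B at B3LYP-D3(BJ)/def2-SVP, 6.4 eV, is larger than the gap from the HOMO of partner B to the LUMO of partner A at B3LYP-D3(BJ)/def2-SVP, 5.8 eV.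

What does it cost to bend each partner into shape? The 12.9 kcal/mol of electronic energy to distort partner A, the 12.6 kcal/mol of electronic energy to distort partner B and the electronic interaction energy of -17.4 kcal/mol between them add up to the barrier of 8.1 kcal/mol in electronic energy above the separated molecules at B3LYP-D3(BJ)/def2-SVP in the gas phase.

And where does the step end? The path closes with a -54.5 kcal/mol reaction energy at ωB97M-V/def2-TZVP//B3LYP-D3(BJ)/def2-SVP in the gas phase, in electronic energy, between the minima at the two ends of the path.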